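`C[C:1](C)=[N+:6]=[N-:9].CN(C)C(=O)[C:5]#[N:7]`

Five atoms make up the ring in which the bonds change: C1, N6 and N9 from the diazo compound, N7 and C5 from the cyano group. The reaction as drawn is `C[C:1](C)=[N+:6]=[N-:9].CN(C)C(=O)[C:5]#[N:7]>>CN(C)C(=O)[C:5]1=[N:7][N:9]=[N:6][C:1]1(C)C`. The step drawn here, read from left to right, is a 1,3-dipolar cycloaddition of a diazo compound to a cyano group.

On the left, C1 carries two methyl groups and is doubly bonded to N6, which bears a formal positive charge; N6 is doubly bonded to N9, which bears a formal negative charge. In the other partner, C5 carries the dimethylamide group through its carbonyl carbon and is triply bonded to N7. On the right, the two partners are one molecule, a five-membered ring that runs C1, N6, N9, N7, C5 and back to C1, and it carries no formal charges. Two bonds form, C1-C5 and N9-N7. C1-N6 drops to a single bond. C5-N7 is drawn triple on the left and double on the right, and N6-N9 is drawn double on both sides. The methyl groups stay on C1, and the dimethylamide group stays on C5.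

The two new bonds are what to follow along the path, starting from the reactant end. The bond orders are of Wiberg's kind, in the IAO basis and the charges are IAO charges. The energies have their convention too: unless something else is named, barriers are counted from the complex of the two partners and given in electronic energy, in the gas phase, at B3LYP-D3(BJ)/def2-SVP. Take C1 and C5, then N9 and N7: the point at 26% of the stretch of the path in which the bonds change has an electronic energy at B3LYP-D3(BJ)/def2-SVP in the gas phase of 13.8 kcal/mol above the complex of the two partners, with 2.37 Å for C1-C5 (bond order 0.17), 2.57 Å for N9-N7 (0.09).

Where does the transition state lie? The transition state lies at 45% of the stretch of the path in which the bonds change.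

Which of the two new bonds has come further there? C1-C5 is further along than N9-N7 at the transition state.

How high is that point? The calculation finds a barrier that comes to 16.1 kcal/mol in electronic energy above the complex of the two partners at B3LYP-D3(BJ)/def2-SVP in the gas phase. Beside it stands a barrier that comes to 17.6 kcal/mol in electronic energy above the complex of the two partners at ωB97M-V/def2-TZVP//B3LYP-D3(BJ)/def2-SVP in the gas phase.

Do C1-C5 and N9-N7 change together, or one after the other? Along the path N9-N7 lags behind C1-C5.

At what place in the stretch does each bond reach the middle of its change? C1-C5 reaches half of its change at 50% of the stretch of the path in which the bonds change, and N9-N7 reaches half of its change at 68% of that stretch. Along the path the bonds change in one stage.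

Look again at C1-C5 and N9-N7: the point at 98% of the stretch of the path in which the bonds change has an electronic energy at B3LYP-D3(BJ)/def2-SVP in the gas phase of 5.7 kcal/mol below the complex of the two partners, with 1.54 Å for C1-C5 (bond order 0.95), 1.58 Å for N9-N7 (0.90).

At 98% of that stretch the path is not yet at its end: the energy there lies 3.3 kcal/mol above the minimum at the product end of the path. The calculation gives the step a -9.0 kcal/mol reaction energy in electronic energy between the minima at the two ends of the path at B3LYP-D3(BJ)/def2-SVP in the gas phase.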